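Student: For `C=[C:3](C)[O:8]CC.[H]/N=[CH:4]\C>>[H]/N=[C:4](\C)[C:3](=C)C.CC[OH:8]`, how high is the barrier, and what does the transition state look like?

Tutor: The forecaster's first thought on seeing these structures was that C3, C4, H4 and O8 would close into one small ring. The forecaster reasoned that two sigma bonds trading partners in that ring would get no help from the orbitals. It thought the electrons would have to reorganise through an awkward geometry. H4 would have to sit between two carbons and an oxygen at once, and that would be costly. The forecaster mistakenly argued that the lone pair on the ether oxygen would give C3 some nucleophilic push, though in an enol ether that push goes to the far carbon of the double bond, here the methylene end. It also reasoned that the imine carbon would be a reasonable acceptor. The forecaster concluded that making the carbon-carbon bond should be the lesser problem. It expected the hard part to be the forced cleavage of the carbon-oxygen bond, coupled to a hydride-like transfer of H4 across the ring. The forecaster judged that a stabilised product would do little for a barrier governed by the ring. It expected a central transition state, with the new C4-C3 bond still long and H4-C4 stretched.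

Now set those expectations aside and read the drawn structures. C4 carries H4, a methyl group and a double bond to nitrogen. C3 carries a methyl group, O8 and a double bond to a methylene end, and O8 carries the ethyl group. Two bonds form, C4-C3 and O8-H4, and two bonds break, H4-C4 and O8-C3. Partner A is `[H]/N=[CH:4]\C`, which bears H4 and C4, and partner B is `C=[C:3](C)[O:8]CC`, which bears C3 and O8.

Let us begin with the saddle point, one bond at a time. It has a single imaginary frequency of 993i cm-1. H4-C4 makes up 72% of the stretching of the four forming and breaking bonds in the imaginary mode, and O8-H4 makes up 21% of the stretching of the four forming and breaking bonds in the imaginary mode.

Take the new carbon-carbon bond. The product settles at C4-C3 at 1.50 Å at the product end of the path, and the optimised structure has C4-C3 at 2.13 Å at the transition state. The forecast of 2.05 Å for C4-C3 came out 0.08 Å too short, which counts as a hit.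

Next comes the carbon-hydrogen bond that is being given up. It starts from H4-C4 at 1.10 Å at the reactant end of the path, and the saddle point has H4-C4 at 1.65 Å at the transition state. For this stretch, the forecast of 1.40 Å for H4-C4 came out 0.25 Å too short.

Around the oxygen atom, the same structure has O8-H4 at 1.05 Å and O8-C3 at 1.61 Å.

One more yardstick is needed: the bond orders are of Wiberg's kind, in the IAO basis and the charges are IAO charges, at B3LYP-D3(BJ)/def2-SVP. On that yardstick, C4-C3 stands at 37% of its change in bond order at the transition state, and H4-C4 stands at 79% of its change in bond order. Around the oxygen, O8-H4 stands at 76% of its change in bond order, and O8-C3 stands at 38% of its change in bond order. The four forming and breaking bonds have made 58% of their change in bond order on average. The blind forecast that the transition state would be central holds: this is a central transition state.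

Now to the energy, the question you asked first. Energies are given in electronic energy at M06-2X/def2-TZVP//B3LYP-D3(BJ)/def2-SVP in the gas phase, unless something else is named, and a barrier is counted from the separated molecules. Reshaping the two molecules for the saddle point is the opening cost. Here the calculation has an electronic distortion energy of partner A of 62.1 kcal/mol at B3LYP-D3(BJ)/def2-SVP in the gas phase. Beside it stands an electronic distortion energy of partner B of 35.2 kcal/mol at B3LYP-D3(BJ)/def2-SVP in the gas phase. Once the reshaped partners meet, there is an electronic interaction energy of -11.5 kcal/mol between the two distorted partners at the transition state at B3LYP-D3(BJ)/def2-SVP in the gas phase. For the overall reaction, the computed figure is a -5.3 kcal/mol reaction energy in electronic energy between the separate, relaxed molecules of the two sides at M06-2X/def2-TZVP//B3LYP-D3(BJ)/def2-SVP in the gas phase.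

The barrier itself comes at the end of our walk. With the saddle point and the minima on both sides kept as optimised at B3LYP-D3(BJ)/def2-SVP, the barrier in electronic energy above the separated molecules in the gas phase comes to 85.7 kcal/mol at B3LYP-D3(BJ)/def2-SVP, 91.9 kcal/mol at ωB97M-V/def2-TZVP and 92.6 kcal/mol at M06-2X/def2-TZVP. The blind forecast of 68.0 kcal/mol for the barrier in electronic energy above the separated molecules at M06-2X/def2-TZVP//B3LYP-D3(BJ)/def2-SVP in the gas phase came out 24.6 kcal/mol too low.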